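Student: Can you take me through this step, bond by bond? `[C@](/C=C/c1ccc(cc1)OC(=O)c1[nH]c2ccccc2c1)(C)([CH:3]=[CH2:7])CCC=C(C)C.[O-:8][N+:6]#[C:5]C1CCCCC1>>[C:5]1(C2CCCCC2)=[N:6][O:8][C@H:3]([CH2:7]1)[C@](/C=C/c1ccc(OC(c2[nH]c3c(c2)cccc3)=O)cc1)(C)CCC=C(C)C`

Tutor: Gladly. The bonds to be made are C7-C5 and C3-O8. In the substrate C7-C3 is drawn as a double bond, and in the product C7-C3 falls to a single bond. In the cyclohexyl nitrile oxide C5-N6 is drawn as a triple bond, and in the product it is drawn as a double bond. N6-O8 is drawn as a single bond on both sides. The reactant carries a positive formal charge on N6 and a negative one on O8, and the product carries neither. As drawn, the step is a cycloaddition of a nitrile oxide to a terminal alkene.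

Now look at the neighbours of the reacting atoms. C7 bears only hydrogens apart from C3. C3 carries one hydrogen and is joined to a carbon stereocentre. That centre bears a methyl group, a chain that holds a trisubstituted alkene, and an alkene arm joined to a benzene ring with an ester group on it. C5 carries the cyclohexyl ring, and O8 is bonded to N6 alone. The substrate holds other carbon-carbon double bonds, and the drawn step touches none of them. The drawn product holds a new five-membered ring, made of three carbons, one nitrogen and one oxygen. Coordinates and energies were taken from OrbMol v2, which is a neural network potential. The potential mimics ωB97M-V/def2-TZVPD. Geometries and energies both include a correction from a small network trained on similar steps at the potential's target DFT level.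

How long are the two new bonds at the saddle point? The transition state has lengths of 2.18 Å for C7-C5 and 2.27 Å for C3-O8. Beside those lengths stand a C7-C5 distance of 1.51 Å at the product end of the path and a C3-O8 distance of 1.44 Å at the path's end.

A word on terms: GFN2-xTB provided the Wiberg bond orders and the charges. How much bonding is there between those atom pairs at the saddle point? The calculation gives a C7-C5 bond order of 0.27 at the transition state and a C3-O8 bond order of 0.19. And what of the bonds drawn in the reactants? The computed structure has a C7-C3 bond order of 1.68 at the transition state, a C5-N6 bond order of 2.11 and an N6-O8 bond order of 1.35.

Which partner gives electrons? The substrate has given up electron density at the saddle point, and the cyclohexyl nitrile oxide has taken up electron density at the transition state.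

That leaves the energy. One convention: the zero is the complex of both partners, with gas-phase electronic energy. How high is the step? The computation shows a barrier of 20.7 kcal/mol. And where does the step finish? Across the whole step the computed figure is an energy of reaction of -41.6 kcal/mol from the first minimum to the last. The start is one located arrangement of the partners, in one conformer, which need not be the lowest.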